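Read off the structures as drawn, `CC(=O)[C:9]#[N+:4][O-:6].COc1ccc(C[C:3]#[CH:2])cc1>>COc1ccc(C[c:3]2[c:9](C(C)=O)[n:4][o:6][cH:2]2)cc1` places an acetyl group on C9 of one molecule and a methylene group on C3 of the other, with a para-methoxyphenyl ring beyond that methylene. The step drawn here, read from left to right, is a 1,3-dipolar cycloaddition of a nitrile oxide to an alkyne.

The nitrile oxide `CC(=O)[C:9]#[N+:4][O-:6]` offers a chain of three reacting atoms: C9, N4 and O6. C9 is joined to N4 by a triple bond and carries the acetyl group through its carbonyl carbon. N4 bears the formal positive charge and has only C9 and O6 as neighbours. O6 bears the formal negative charge and is the terminal atom of the chain.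

The alkyne `[CH:2]#[C:3]Cc1ccc(OC)cc1` offers two reacting atoms, C3 and C2, joined by a triple bond. C2 is the terminal carbon and bears one hydrogen. C3 is the internal carbon and bears the methylene, which links it to the benzene ring. The methoxy group stands para to that link.

Two bonds form. C9-C3 joins the acetyl-bearing carbon of the nitrile oxide to the methylene-bearing carbon of the alkyne, and O6-C2 joins the oxygen to the hydrogen-bearing carbon. C9-N4 drops to a double bond, and C3-C2 drops to a double bond. N4-O6 is drawn as a single bond on both sides of the arrow.

The product `COc1ccc(C[c:3]2[cH:2][o:6][n:4][c:9]2C(C)=O)cc1` holds a new five-membered ring, running C9, N4, O6, C2, C3 and back to C9, and it carries no formal charge. In that ring C9 bears the acetyl group, C3 the methylene and C2 its hydrogen.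

In this class two molecules meet at the saddle point; level, geometries and harmonic frequencies: B3LYP-D3(BJ)/def2-SVP, gas phase; both barriers count from the separated molecules. Vibrations keep half a quantum each even at absolute zero: the zero-point energy; its change on the way to the saddle point goes into the barrier. 6.6 kcal/mol in electronic energy, 7.4 kcal/mol with zero-point energy: a correction of +0.8 kcal/mol. 118 reactions of the class are counted: their median correction is +0.6 kcal/mol, and four of five run from +0.3 kcal/mol to +1.0 kcal/mol. What to try on a further reaction of the class: add 0.6 kcal/mol, allow a margin of 0.4 kcal/mol; at least four cases in five stayed inside that. This reaction's own sum, 7.2 kcal/mol, misses the computed 7.4 kcal/mol by 0.2 kcal/mol: inside the margin.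

How often such an estimate holds was counted on some computed cases of the class; for further cases it may hold less often.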